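Start with the two partners as drawn. In `Clc1ccccc1[N:6]=[N+:1]=[N-:7]` the nitrogen N6 carries a benzene ring with a chlorine atom on the ring carbon next to the point of attachment, N1 is the central nitrogen of the chain, and N7 is its bare end. In `CS(=O)(=O)/[CH:8]=[CH:3]/C` the double bond joins C8, which bears the methylsulfonyl group, to C3, which bears a methyl group. The change as drawn is `Clc1ccccc1[N:6]=[N+:1]=[N-:7].CS(=O)(=O)/[CH:8]=[CH:3]/C>>CS(=O)(=O)[C@H:8]1[N:6](c2ccccc2Cl)[N:1]=[N:7][C@@H:3]1C`. As drawn, from left to right, this step is a 1,3-dipolar cycloaddition of an azide to an alkene.

Which bonds does the drawing ask for? In the product N6 is bonded to C8 and N7 to C3, so two bonds form, N6-C8 and N7-C3, and a ring of five atoms closes. The chlorinated benzene ring stays on N6, and the methylsulfonyl group stays on C8. C8-C3 drops to a single bond, and N6-N1 drops to a single bond.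

Where do the geometries come from? The saddle point, where the reacting atoms form a ring of five atoms, was optimised at B3LYP-D3(BJ)/def2-SVP, and the minima on both sides were optimised there as well. Every other level is a single point on those geometries.

Two questions are open. How high is the barrier at each level, and how far does each number stand from the one at the geometry's own level?

For all that comes, energies are given in electronic energy at B3LYP-D3(BJ)/def2-SVP in the gas phase and a barrier is counted from the separated molecules, unless something else is named. In the calculation, with the saddle point and the minima on both sides kept as optimised at B3LYP-D3(BJ)/def2-SVP, the barrier in electronic energy above the separated molecules in the gas phase comes to 9.0 kcal/mol at B3LYP-D3(BJ)/def2-SVP, 21.3 kcal/mol at B3LYP/def2-SVP, 9.9 kcal/mol at B3LYP-D3(BJ)/6-31G(d), 15.8 kcal/mol at B3LYP-D3(BJ)/def2-TZVP, 15.8 kcal/mol at M06-2X/6-311+G(d,p) and 9.6 kcal/mol at PBE0-D3(BJ)/def2-SVP.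

Now the reaction energies, from the same minima. The geometry's own level yields a reaction energy of -32.5 kcal/mol between the separate, relaxed molecules of the two sides, in electronic energy at B3LYP-D3(BJ)/def2-SVP in the gas phase. A first single point brings a reaction energy of -19.6 kcal/mol between the separate, relaxed molecules of the two sides, in electronic energy at B3LYP/def2-SVP//B3LYP-D3(BJ)/def2-SVP in the gas phase. Two further basis sets give a reaction energy of -31.7 kcal/mol between the separate, relaxed molecules of the two sides, in electronic energy at B3LYP-D3(BJ)/6-31G(d)//B3LYP-D3(BJ)/def2-SVP in the gas phase and a reaction energy of -22.9 kcal/mol between the separate, relaxed molecules of the two sides, in electronic energy at B3LYP-D3(BJ)/def2-TZVP//B3LYP-D3(BJ)/def2-SVP in the gas phase. The last two levels give a reaction energy of -34.2 kcal/mol between the separate, relaxed molecules of the two sides, in electronic energy at M06-2X/6-311+G(d,p)//B3LYP-D3(BJ)/def2-SVP in the gas phase and a reaction energy of -38.7 kcal/mol between the separate, relaxed molecules of the two sides, in electronic energy at PBE0-D3(BJ)/def2-SVP//B3LYP-D3(BJ)/def2-SVP in the gas phase.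

How large is each shift of the barrier, then, taking the levels in the same order? The series opens with the level that shares the geometry's basis set: with B3LYP-D3(BJ)/def2-SVP as the reference, B3LYP/def2-SVP//B3LYP-D3(BJ)/def2-SVP gives a barrier, counted from the separated molecules, that is 12.3 kcal/mol higher, in electronic energy in the gas phase. Next comes a change of basis set alone, and with B3LYP-D3(BJ)/def2-SVP as the reference, B3LYP-D3(BJ)/6-31G(d)//B3LYP-D3(BJ)/def2-SVP moves the barrier, counted from the separated molecules, by no more than 0.9 kcal/mol, in electronic energy in the gas phase: the two values count as about the same. A second change of basis set stands beside it, and with B3LYP-D3(BJ)/def2-SVP as the reference, B3LYP-D3(BJ)/def2-TZVP//B3LYP-D3(BJ)/def2-SVP gives a barrier, counted from the separated molecules, that is 6.8 kcal/mol higher, in electronic energy in the gas phase. Two further levels remain. For the first of them, with B3LYP-D3(BJ)/def2-SVP as the reference, M06-2X/6-311+G(d,p)//B3LYP-D3(BJ)/def2-SVP gives a barrier, counted from the separated molecules, that is 6.8 kcal/mol higher, in electronic energy in the gas phase. For the second, with B3LYP-D3(BJ)/def2-SVP as the reference, PBE0-D3(BJ)/def2-SVP//B3LYP-D3(BJ)/def2-SVP moves the barrier, counted from the separated molecules, by no more than 0.6 kcal/mol, in electronic energy in the gas phase: the two values count as about the same.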